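Question: for the rearrangement `[H]/N=[C:5](\[C:8](N)=[N:6]\C)[CH2:2]C>>[H]/N=[C:5]1\[N:6](C)[C:8]1(N)[CH2:2]C`, how high is the barrier, how long are the two forming bonds at the saddle point, and where does the saddle point stand between the two sides?

The forecaster could see the two drawn structures, the list of bonds that change, and the method and medium. It could see no energy, no distance and no bond order. The reactant `[H]/N=[C:5]([CH2:2]C)\[C:8](N)=[N:6]\C` is an open chain, and the product `[H]/N=[C:5]1\[N:6](C)[C:8]1(N)[CH2:2]C` is a single molecule that holds a three-membered ring of C5, N6 and C8. Between the two drawings C2-C8 forms, C5-N6 forms and C2-C5 breaks, so the ethyl group changes its place of attachment from C5 to C8. The double bond C8-N6 drops to a single bond. The four reacting atoms C2, C5, N6 and C8 make up a ring of four at the saddle point.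

The forecaster reasoned that a small ring built from a delocalised open chain should lie above the reactant in energy, and that the transition state should therefore look like the product. It expected the ethyl carbon to bridge the two carbons, with the nitrogen drawn close to its new partner. The forecaster judged a saturated alkyl group to be a poor bridging group. It thought that closing a three-membered ring at the same moment would be costly, and that the loss of conjugation between the two parts of the chain would add to the cost. From these reasons the forecaster concluded that the barrier should be very high. On the lengths, the forecaster argued that nitrogen should close a small ring more readily than the alkyl group completes its shift, so it expected the carbon-nitrogen distance to be the shorter of the two forming distances.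

Now the geometry of the saddle point. The calculation gives lengths of 1.95 Å for C2-C8 and 2.30 Å for C5-N6 and 2.09 Å for C2-C5 at the transition state. A word on the other quantities that describe it: the charges are IAO charges and the bond orders are of Wiberg's kind, in the IAO basis, at B3LYP-D3(BJ)/def2-SVP on the data set's geometries. The calculation gives a bond order of 0.45 for C2-C8 at the transition state, a bond order of 0.26 for C5-N6 and a bond order of 0.34 for C2-C5. For the fourth changing bond it gives a bond order of 1.26 for C8-N6. On how far each forming bond has changed: C2-C8 stands at 46% of its change in bond order, and C5-N6 stands at 22% of its change in bond order. For the breaking bond, C2-C5 stands at 66% of its change in bond order. Over all three, the three forming and breaking bonds have made 44% of their change in bond order on average.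

The energies need a convention: unless something else is named, an energy here is an electronic energy at B3LYP-D3/TZVP in the gas phase, and a barrier is counted from the reactant as the data set optimised it on its own. The saddle point and the energies, at B3LYP-D3/TZVP, come from the RGD1 data set, which assigned the saddle point to this reaction with a trained classifier and reports no path followed from it at a DFT level; ours, on the data set's geometries, are the bond orders and charges, at B3LYP-D3(BJ)/def2-SVP. For the forward direction the calculation gives a barrier of 100.8 kcal/mol in electronic energy at B3LYP-D3/TZVP in the gas phase (above the reactant as the data set optimised it on its own). Between the two sides it gives a reaction energy in electronic energy at B3LYP-D3/TZVP in the gas phase (between the molecules of the two sides, each as the data set optimised it on its own) that comes to 34.6 kcal/mol. For the way back it gives a reverse barrier of 66.2 kcal/mol in electronic energy at B3LYP-D3/TZVP in the gas phase (above the product as the data set optimised it on its own).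

The verdicts, item by item. On the barrier: the blind forecast of 70.0 kcal/mol for the barrier in electronic energy at B3LYP-D3/TZVP in the gas phase (above the reactant as the data set optimised it on its own) lies 30.8 kcal/mol under the calculated value. On the place of the saddle point between the two sides: the blind forecast that the transition state would be late does not hold: the transition state is central. On the carbon-carbon distance: the blind forecast of 2.05 Å for C2-C8 at the transition state is 0.10 Å longer than the calculated value and counts as a hit. On the carbon-nitrogen distance: the forecast of 1.90 Å for C5-N6 is 0.40 Å shorter than the calculated value.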